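Note to self, start with the groups, straight off the drawing: `CO[C:4](=[O:5])[CH-:3][N+:9]#[C:8]c1cccc(C(F)(F)F)c1>>CO[c:4]1[o:5][c:8](-c2cccc(C(F)(F)F)c2)[n:9][cH:3]1`. C3 carries the formal negative charge and one hydrogen. It is bonded to N9, which has the formal positive charge, and to C4, the carbonyl carbon of the ester group. O5 is the carbonyl oxygen of that ester, and the methoxy group stays on C4. C8 is triply bonded to N9 and holds the aryl ring, with the trifluoromethyl group at the meta position of that ring. C8-O5 forms and closes the ring. C4-O5 drops to a single bond, C8-N9 drops to a double bond, and C3-C4 rises to a double bond. The product as drawn holds a five-membered ring.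

The step drawn here, read from left to right, is a ring closure of a C-acyl nitrile ylide to an oxazole.

So what do I mean when I write "the barrier" here? How high is it, which kind of energy am I quoting, and where does the count start?

Unless something else is named, barriers are counted from the reactant at its lowest located minimum and given in electronic energy, in the gas phase, at ωB97M-V/def2-TZVP//B3LYP-D3(BJ)/def2-SVP. For the closure, the calculation gives a 6.2 kcal/mol barrier at ωB97M-V/def2-TZVP//B3LYP-D3(BJ)/def2-SVP in the gas phase, in electronic energy, above the reactant at its lowest located minimum. Next in line comes a 5.9 kcal/mol barrier at ωB97M-V/def2-TZVP//B3LYP-D3(BJ)/def2-SVP in the gas phase, in electronic energy with zero-point energy, above the reactant at its lowest located minimum. The enthalpy entry for the same saddle point is a 5.3 kcal/mol barrier at ωB97M-V/def2-TZVP//B3LYP-D3(BJ)/def2-SVP in the gas phase, in enthalpy, above the reactant at its lowest located minimum.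

The free energy of activation is the difference in Gibbs free energy between the transition state and the reactant. Its plain harmonic form comes out as a 7.1 kcal/mol barrier at ωB97M-V/def2-TZVP//B3LYP-D3(BJ)/def2-SVP in the gas phase, in free energy (harmonic, 1 atm), above the reactant at its lowest located minimum. Going from electronic energy to free energy (harmonic, 1 atm) at B3LYP-D3(BJ)/def2-SVP in the gas phase moves the barrier, counted from the reactant at its lowest located minimum, by 0.9 kcal/mol: the two values count as about the same. Switching the standard state gives a 7.1 kcal/mol barrier at ωB97M-V/def2-TZVP//B3LYP-D3(BJ)/def2-SVP in the gas phase, in free energy (harmonic, 1 M), above the reactant at its lowest located minimum. With the low modes handled after Grimme, the entry becomes a 6.6 kcal/mol barrier at ωB97M-V/def2-TZVP//B3LYP-D3(BJ)/def2-SVP in the gas phase, in free energy (low modes after Grimme, 1 atm), above the reactant at its lowest located minimum. My working number, with that treatment and the molar standard state, is a 6.6 kcal/mol barrier at ωB97M-V/def2-TZVP//B3LYP-D3(BJ)/def2-SVP in the gas phase, in free energy (low modes after Grimme, 1 M), above the reactant at its lowest located minimum.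

Now the starting point. The drawing has one reactant molecule, so there are two ends of one path and no pair of partners to separate. The minimum at the reactant end of the path is a starting point of its own, and counting from it the calculation has a 6.2 kcal/mol barrier at ωB97M-V/def2-TZVP//B3LYP-D3(BJ)/def2-SVP in the gas phase, in electronic energy, above the minimum at the reactant end of the path.

Last, where the step leads. The closure has a reaction energy of -30.2 kcal/mol at ωB97M-V/def2-TZVP//B3LYP-D3(BJ)/def2-SVP in the gas phase, in electronic energy, between the minima at the two ends of the path. It also has a reaction energy of -23.6 kcal/mol at B3LYP-D3(BJ)/def2-SVP in the gas phase, in electronic energy, between the minima at the two ends of the path.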